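`Br[C:2]#[N+:4][O-:3].CO/[CH:1]=[CH:9]/C=O>>CO[C@H:1]1[C:2](Br)=[N:4][O:3][C@@H:9]1C=O`

`Br[C:2]#[N+:4][O-:3].O=C/[CH:9]=[CH:1]/c1ccco1>>O=C[C@@H:9]1[O:3][N:4]=[C:2](Br)[C@H:1]1c1ccco1`

The two reactions shown share their class: either one, taken from left to right as drawn, is a 1,3-dipolar cycloaddition of a nitrile oxide to an alkene.

The methoxy member and the 2-furyl member share their nitrile oxide on the left-hand side: bromine stands on C2, C2 is triply bonded to N4, and N4 is bonded to O3, with a positive formal charge drawn on N4 and a negative one on O3. Each left-hand side also holds an alkene with the double bond C1-C9, and C9 carries an aldehyde group. The right-hand side of each reaction is one neutral molecule with a ring of five atoms: C1, C2, N4, O3 and C9. Two bonds stand there that the left-hand side lacks: C2-C1 and O3-C9. C1-C9 drops to a single bond. C2-N4 is drawn triple on the left and double on the right. The formal charges on N4 and O3 are gone. The one group changed is the group on C1: the methoxy member has a methoxy group, bonded to C1 through its oxygen, and the 2-furyl member has a 2-furyl group, bonded to C1 through a ring carbon. On the left-hand side this group sits on C1 as an alkene carbon, an atom whose bonds change. On the right-hand side it sits on C1 as a ring atom, bonded to both C2 and C9.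

Both reaction energies are defined alike: the difference between the separate, relaxed molecules of the two sides, with the left-hand side subtracted; structures are not part of the comparison: reactants and products are those optimised at B3LYP-D3(BJ)/def2-SVP for both levels; a difference of 1.0 kcal/mol or less is too close to call; above that, the lower reaction energy is the more negative or less positive one; the four reaction energies are electronic energies, computed for the gas phase.

The reaction energies at B3LYP-D3(BJ)/def2-SVP are -36.1 kcal/mol (the methoxy member) and -38.4 kcal/mol (the 2-furyl member): a difference of 2.3 kcal/mol, and the 2-furyl member lies lower.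

The methoxy member has a reaction energy of -45.1 kcal/mol at ωB97M-V/def2-TZVP, the 2-furyl member one of -48.8 kcal/mol: the 2-furyl member is lower in reaction energy by 3.7 kcal/mol.

The 2-furyl member's reaction energy less the methoxy member's equals the energy of an exchange on paper, in which the 2-furyl member's reaction runs forwards and the methoxy member's backwards.

From B3LYP-D3(BJ)/def2-SVP to ωB97M-V/def2-TZVP, -9.0 kcal/mol is the shift of the methoxy member's reaction energy and -10.4 kcal/mol that of the 2-furyl member's: the difference goes from -2.3 kcal/mol to -3.7 kcal/mol, a change of 1.4 kcal/mol.

From 961 reactions of this class 865 pairs were formed and counted: a pair's difference changes by a median of 0.5 kcal/mol, against 7.1 kcal/mol for a reaction energy alone, both as sizes; in eight pairs out of ten the change is 1.1 kcal/mol or less; for the 624 pairs that can be ranked at B3LYP-D3(BJ)/def2-SVP, the ranking at ωB97M-V/def2-TZVP is the same in 542, reversed in none and too close to call in 82; this pair is part of that count.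

If a further pair from the class is to be judged, estimate the difference at ωB97M-V/def2-TZVP by the one at B3LYP-D3(BJ)/def2-SVP; eight times out of ten the two lie within 1.1 kcal/mol; the ranking is kept in 542 of 624 ranked pairs; for a single reaction energy the median shift is 7.1 kcal/mol, two times the difference's 0.5 kcal/mol or more; whether either level is right in itself, these counts do not say.

In this pair the difference changes by 1.4 kcal/mol, outside the rule's 1.1 kcal/mol; at B3LYP-D3(BJ)/def2-SVP as at ωB97M-V/def2-TZVP, the lower reaction energy belongs to the 2-furyl member.

How often such an estimate holds was counted on some computed cases of the class; for further cases it may hold less often.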